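In the reactant `CC/[C:6](=[C:3](\C)[CH-:9][N+:7](C)=[CH2:5])[CH3:8]`, H8 stands on C8, a methyl carbon attached to C6, and C6 also bears an ethyl group. The other reacting carbon, C5, is a methylene end double-bonded to N7, and N7 carries a formal positive charge and a methyl group. Next to N7 stands C9, with a formal negative charge. The product is `CC[C:6](/[C:3](C)=[CH:9]\[N:7](C)[CH3:5])=[CH2:8]`.

As drawn, from left to right, this step is a [1,6] shift of hydrogen from a methyl group, cis to the dipole on the far carbon of the vinyl group, to the methylene end of a vinyl azomethine ylide, giving an N-methyl-1-aminodiene.

The six atoms of the chain, read from the carbon that gives up H8, are C8, C6, C3, C9, N7 and C5. The new bond on the product side is H8-C5, and the bond that is gone is H8-C8. C8 holds three hydrogens in the reactant and two in the product, while C5 holds two in the reactant and three in the product. Along the chain, C8-C6 rises to a double bond and C6-C3 drops to a single bond. C3-C9 rises to a double bond, with C6 and N7 drawn on the same side of it, and N7-C5 drops to a single bond. The formal charges on C9 and N7 are absent from the product, which is neutral as drawn.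

For both reaction energies the reactant side's energy is taken off the product side's: a difference between the reactant and the product, each at its lowest located minimum; a single level serves throughout, B3LYP-D3(BJ)/def2-SVP in the gas phase, for geometries and harmonic frequencies too; the class is one in which one molecule becomes another. The electronic reaction energy of this step, -21.9 kcal/mol, becomes -21.0 kcal/mol with zero-point energy: the correction amounts to +0.9 kcal/mol. With the count of molecules unchanged no vibration is won from free motion or lost to it; each vibration holds zero-point energy even at absolute zero, and the correction comes from how stiff the vibrations are on either side. Whatever the class, over 17,607 computed steps in which one molecule becomes another, the largest with 26 non-hydrogen atoms, the median of the corrections is 0.0 kcal/mol and four in five fall between -0.9 kcal/mol and +1.9 kcal/mol; for any such step of a class not counted here the rule by the count of molecules lets the electronic reaction energy stand as the estimate; margin 1.9 kcal/mol. The 127 steps counted for this class have their median correction at +1.0 kcal/mol, and four in five of the corrections lie between +0.6 kcal/mol and +1.6 kcal/mol; this step's own correction lies inside that range. The class's own rule puts the reaction energy with zero-point energy of a further step of the class at its electronic reaction energy plus 1.0 kcal/mol, margin 0.6 kcal/mol (how far that range reaches from its median: at least four in five of the counted steps stay within that margin); a margin here is on the correction alone, not on the reaction energy's own accuracy; this class's margin exceeds half of its median correction (0.6 kcal/mol against 1.0 kcal/mol): four in five counted steps are corrected the same way, by anything from +0.6 kcal/mol to +1.6 kcal/mol, so the class's rule gives the sign rather than the amount. Here the rule by the count of molecules leaves -21.9 kcal/mol as it stands, and the calculation gives -21.0 kcal/mol: a gap of 0.9 kcal/mol, inside that rule's margin of 1.9 kcal/mol. With the class's median instead, -21.9 kcal/mol plus 1.0 kcal/mol makes -20.9 kcal/mol, 0.1 kcal/mol away from the computed -21.0 kcal/mol, inside the class's margin of 0.6 kcal/mol; the nearer estimate is the class's.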